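`FC(F)(F)[C:6]#[N+:5][O-:2].C[C@H](Br)[CH:8]=[O:3]`

The bonds to be made are C6-O3 and O2-C8, and the bonds to be cut back are C6-N5 and O3-C8, in this reaction: `FC(F)(F)[C:6]#[N+:5][O-:2].C[C@H](Br)[CH:8]=[O:3]>>C[C@H](Br)[C@H:8]1[O:2][N:5]=[C:6](C(F)(F)F)[O:3]1`. As drawn, from left to right, this step is a 1,3-dipolar cycloaddition of a nitrile oxide to a carbonyl group.

The nitrile oxide offers a chain of three reacting atoms: C6, N5 and O2. C6 carries the trifluoromethyl group and is joined to N5 by a triple bond. N5 bears the formal plus charge, and O2, joined to N5 by a single bond, bears the formal minus charge. The partner is an aldehyde of three carbons. Its reacting atoms are C8, which bears one hydrogen, and O3, joined to C8 by a double bond. Next to C8 stands a carbon with a methyl group, a bromine and a hydrogen; this centre has a defined configuration as drawn and takes no part in the bond changes.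

The two ends of the chain each take one atom of the carbonyl group. O3, the aldehyde oxygen, bonds to C6, the carbon end of the nitrile oxide, and O2, the oxygen end, bonds to the aldehyde carbon C8. O3-C8 drops to a single bond, and C6-N5 drops to a double bond. The product is new in its ring of five atoms, made up of C8, O2, N5, C6 and O3, and it carries no formal charges. C6 keeps the trifluoromethyl group in that ring, and C8, now bonded to two oxygens, is a second stereocentre as drawn.

Electronic energies in the gas phase, barriers from the separated molecules; both levels on geometries from B3LYP-D3(BJ)/def2-SVP. From B3LYP/def2-SVP to B3LYP-D3(BJ)/def2-SVP this step's barrier goes from 16.2 kcal/mol to 10.4 kcal/mol: by -5.8 kcal/mol. Its class, 42 steps computed alike, has a median of -5.4 kcal/mol for that change, with eight of ten from -6.5 kcal/mol to -4.8 kcal/mol: this step lies inside that span. A next step of this class computed alike: its barrier at B3LYP/def2-SVP plus the class's median, give or take 1.1 kcal/mol, is what to expect at B3LYP-D3(BJ)/def2-SVP: it held in eight of ten or more of these steps. On this step itself 16.2 kcal/mol with the median added gives 10.8 kcal/mol, 0.4 kcal/mol from the 10.4 kcal/mol at B3LYP-D3(BJ)/def2-SVP: within that allowance; without the median added the miss is 5.8 kcal/mol; this step is itself among the 42 steps counted.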